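`OO[C:6]1([OH:8])C[CH2:9]1.[O:2]=[CH2:7]`

Bonds made and broken in this step: C9-O2 forms and C7-H8 forms, while C9-C6 breaks and O8-H8 breaks. The whole step is `OO[C:6]1([OH:8])C[CH2:9]1.[O:2]=[CH2:7]>>OO[C:6](C[CH2:9][O:2][CH3:7])=[O:8]`. In `OO[C:6]1([OH:8])C[CH2:9]1` the carbon C6 belongs to a three-membered carbon ring and carries both the hydroperoxy group and the hydroxyl group O8-H8. The other molecule is `[CH2:7]=[O:2]`, with the double bond C7-O2. Reading the drawn structures: the ring carbon C9 leaves C6 and ends up on the oxygen O2, the hydroxyl hydrogen H8 ends up on C7, C6-O8 rises to a double bond, and C7-O2 drops to a single bond. The outcome is the open chain `[CH3:7][O:2][CH2:9]C[C:6](=[O:8])OO`, with a methoxy end built from C7, O2 and H8. At the saddle point the reacting atoms C6, O8, H8, C7, O2 and C9 form a ring of six atoms.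

Note to self on the geometries: saddle point and minima on both sides were optimised at B3LYP-D3(BJ)/def2-SVP in the gas phase, and each other level is a single point on those structures. Convention for everything below: unless something else is named, an energy here is an electronic energy at B3LYP-D3(BJ)/def2-SVP in the gas phase, and a barrier is counted from the separated molecules.

How high is the climb at the geometry's own level? The calculation finds a 49.0 kcal/mol barrier in electronic energy above the separated molecules at B3LYP-D3(BJ)/def2-SVP in the gas phase. What does the same method give with the dispersion term left out? That single point yields a 53.1 kcal/mol barrier in electronic energy above the separated molecules at B3LYP/def2-SVP//B3LYP-D3(BJ)/def2-SVP in the gas phase. For the term itself, at B3LYP-D3(BJ)/def2-SVP, in electronic energy, the D3(BJ) dispersion term lowers the barrier, counted from the separated molecules, by 4.2 kcal/mol.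

What does the remaining level give for the same saddle point? Here the result is a 63.7 kcal/mol barrier in electronic energy above the separated molecules at ωB97M-V/def2-TZVP//B3LYP-D3(BJ)/def2-SVP in the gas phase. As for the shift, set against B3LYP-D3(BJ)/def2-SVP, ωB97M-V/def2-TZVP//B3LYP-D3(BJ)/def2-SVP raises the barrier, counted from the separated molecules, by 14.7 kcal/mol, both in electronic energy in the gas phase.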